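`CC[S+:6]([CH2:5][CH3:4])[CH-:9]c1c(F)c(F)c(F)c(F)c1F>>[CH2:4]=[CH2:5].CC[S:6][CH2:9]c1c(F)c(F)c(F)c(F)c1F`

`CC[S+:6]([CH-:9]C)[CH2:5][CH3:4]>>CC[S:6][CH2:9]C.[CH2:5]=[CH2:4]`

One class holds both reactions shown: taken from left to right as drawn, either one is an alpha',beta elimination of a free sulfonium ylide over five centres, the ylide carbon taking the beta hydrogen, giving an alkene and a sulfide.

Swap one group on C9 and you have the other reaction: the pentafluorophenyl member carries a pentafluorophenyl ring on C9, the methyl member a methyl group. Each left-hand side is one molecule, a sulfonium ylide with a positive formal charge on S6 and a negative formal charge on C9, the two atoms bonded to each other. S6 also holds the ethyl group that reacts: C5 is bonded to S6, and C4, the next carbon out, carries H4. Each right-hand side is two neutral molecules, ethene and a sulfide. The ethene is made of C4 and C5. The sulfide holds S6 and C9; for the pentafluorophenyl member it is ethyl pentafluorobenzyl sulfide, for the methyl member diethyl sulfide. Now the bonds, which are the same for both members. The H4-C9 bond is new on the right-hand side. The H4-C4 bond and the C5-S6 bond are gone. C4-C5 rises to a double bond. On both sides the changed group stands directly on C9, an atom whose bonds change, and it stays with C9 in the sulfide. It is two bonds from S6 and further off from C5 and C4, and none of it ends up in the ethene.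

Right-hand side less left-hand side, taken between the separate, relaxed molecules of the two sides: that is either member's reaction energy; only the level changes; the reaction energies stay electronic and in the gas phase; reactants and products keep the structures optimised at B3LYP-D3(BJ)/def2-SVP, at whichever level their energy is computed; two reaction energies within 1.0 kcal/mol of each other are too close to call; otherwise the more negative one is named as the lower.

For the reaction energy at M06-2X/def2-TZVP the calculation returns -17.6 kcal/mol for the pentafluorophenyl member and -28.5 kcal/mol for the methyl member: the methyl member is lower in reaction energy by 10.9 kcal/mol.

The reaction energies at ωB97M-V/def2-TZVP are -18.3 kcal/mol (the pentafluorophenyl member) and -28.4 kcal/mol (the methyl member), so that the methyl member lies 10.1 kcal/mol lower.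

The difference, the methyl member's reaction energy less the pentafluorophenyl member's, is itself a reaction energy: that of a formal exchange, the methyl member's reaction run forwards and the pentafluorophenyl member's run backwards.

The pentafluorophenyl member's reaction energy shifts by -0.7 kcal/mol between M06-2X/def2-TZVP and ωB97M-V/def2-TZVP; the methyl member's shifts by +0.1 kcal/mol; that takes the difference from -10.9 kcal/mol to -10.1 kcal/mol: a change of 0.8 kcal/mol.

In this class, where 45 pairs of 38 reactions are counted, a pair's difference changes by a median of 0.4 kcal/mol, against 0.9 kcal/mol for a reaction energy alone, both as sizes; in eight pairs out of ten the change is 0.9 kcal/mol or less; of 30 pairs with a lower member at M06-2X/def2-TZVP, that member is still the lower at ωB97M-V/def2-TZVP in 27, the other one in none, and the call is too close in 3; this pair is one of the pairs counted for the class.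

On a further pair from this class, carry the difference at M06-2X/def2-TZVP over unchanged; eight times out of ten the difference at ωB97M-V/def2-TZVP lies within 0.9 kcal/mol of that; of the 30 ranked pairs the ranking survives in 27; for a single reaction energy the median shift is 0.9 kcal/mol: at least twice a difference's 0.4 kcal/mol; the counts compare one setting with the other and give no verdict on either level.

For this pair the rule is off by 0.8 kcal/mol, a miss within the 0.9 kcal/mol that covers eight pairs in ten; the methyl member stays the lower member, at M06-2X/def2-TZVP and at ωB97M-V/def2-TZVP.

How often such an estimate holds was counted on some computed cases of the class; for further cases it may hold less often.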